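Chlorine and a phenyl ring mark the two ends of `Cl[C:3]#[N+:7][N-:8]c1ccccc1`: chlorine sits on C3, phenyl sits on N8, and N7 stands between them. As drawn, C3 is triply bonded to N7, N7 carries a formal positive charge and N8 a formal negative one. The partner, `CC/[CH:4]=[CH:9]/C`, is an alkene with one hydrogen and one alkyl group on each of its two doubly bonded carbons: C9 bears a methyl group and C4 an ethyl group. The two alkene carbons differ by one extra carbon in the alkyl chain.

Two ends of a three-atom unit meet two ends of a double bond, so two orientations exist. Path 1 is drawn as `Cl[C:3]#[N+:7][N-:8]c1ccccc1.CC/[CH:4]=[CH:9]/C>>CC[C@@H:4]1[N:8](c2ccccc2)[N:7]=[C:3](Cl)[C@H:9]1C`: C3-C9 and N8-C4 form. Path 2 is drawn as `Cl[C:3]#[N+:7][N-:8]c1ccccc1.CC/[CH:4]=[CH:9]/C>>CC[C@@H:4]1[C:3](Cl)=[N:7][N:8](c2ccccc2)[C@H:9]1C`: C3-C4 and N8-C9 form. Each path makes two new bonds, and on both C4-C9 drops to a single bond. The drawn product of each path is a five-membered ring. In both products a carbon-nitrogen double bond joins C3 and N7, chlorine stays on C3 and phenyl stays on N8. The products differ in what flanks those atoms: in path 1 the methyl-bearing C9 is joined to C3 and the ethyl-bearing C4 to N8, while in path 2 the ethyl-bearing C4 is joined to C3 and the methyl-bearing C9 to N8.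

From the structures alone one would expect a slight electronic preference at most. The forecaster reasoned that methyl and ethyl would donate to nearly the same degree. It reasoned that the orbital coefficients at C4 and C9 should be very close. The forecaster thought that ethyl would differ from methyl only marginally in size, and that its extra carbon could rotate away from either approaching terminus. The forecaster judged that the two barriers would come out about the same.

Energies are given in electronic energy at ωB97M-V/def2-TZVP//B3LYP-D3(BJ)/def2-SVP in the gas phase and a barrier is counted from the separated molecules, unless something else is named. As to the two barriers, the blind forecast that the two barriers would come out about the same holds: the barrier in electronic energy above the separated molecules at ωB97M-V/def2-TZVP//B3LYP-D3(BJ)/def2-SVP in the gas phase on path 2, 3.7 kcal/mol, and that on path 1, 3.9 kcal/mol, are about the same. On the gap between them, the barrier in electronic energy above the separated molecules at ωB97M-V/def2-TZVP//B3LYP-D3(BJ)/def2-SVP in the gas phase of path 1 and that of path 2 lie 0.2 kcal/mol apart, which counts as about the same. Path 2 and path 1 lie too close to name a winner.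

Next come the transition states themselves. For these structures, by bond order is meant the Wiberg bond order in the IAO basis, by charge the IAO charge, at B3LYP-D3(BJ)/def2-SVP. The transition state is early in both paths. Set side by side, the two paths are about the same in the mean share of their change in bond order that the two forming bonds have made, the charge on C3, the charge on N8 and the synchronicity, all at the transition state. At the two alkene carbons, path 1 shows C9 with a charge of -0.13 e at the transition state of path 1 and C4 with a charge of -0.12 e. The same two carbons on path 2 show C4 with a charge of -0.13 e at the transition state of path 2 and C9 with a charge of -0.11 e.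

For the two ring products, the reaction energy in electronic energy between the separate, relaxed molecules of the two sides at ωB97M-V/def2-TZVP//B3LYP-D3(BJ)/def2-SVP in the gas phase on path 2, -77.5 kcal/mol, and that on path 1, -77.8 kcal/mol, are about the same. For the same two saddle points, the barrier in electronic energy above the separated molecules at B3LYP-D3(BJ)/def2-SVP in the gas phase on path 2, -0.6 kcal/mol, and that on path 1, -0.4 kcal/mol, are about the same.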